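Both paths start from the same molecule, `C[N+:6]([B-:9](F)(F)[CH2:1][C:7](c1cccc(C#N)c1)=[CH2:4])=[CH2:8]`, and both end at the same product, `[CH2:1]=[C:7]([CH2:4][CH2:8][N:6](C)[B:9](F)F)c1cccc(C#N)c1`. In the starting structure, B9 carries two fluorine atoms, a formal negative charge and the methylene carbon C1. N6 carries a formal positive charge, a methyl group and a double bond to the methylene carbon C8. C1 is joined to C7, and C7 bears an aryl ring with a cyano group and a double bond to the terminal methylene carbon C4. B9 and N6 are bonded to each other. The six atoms C4, C7, C1, B9, N6 and C8 make an open chain with C4 and C8 at its ends.

The reaction as drawn is `C[N+:6]([B-:9](F)(F)[CH2:1][C:7](c1cccc(C#N)c1)=[CH2:4])=[CH2:8]>>C[N:6]([B:9](F)F)[CH2:8][CH2:4][C:7](c1cccc(C#N)c1)=[CH2:1]`. A new bond C4-C8 forms between the two chain ends, and C1-B9 breaks in the same step. C4-C7 drops to a single bond, C7-C1 rises to a double bond, and N6-C8 drops to a single bond. The product carries no formal charges, and B9 is left with its two fluorine atoms and N6.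

These bond changes are the same on both paths, and the reacting atoms form a ring of six atoms at each transition state. The paths differ by name and shape: the allyl shift over the chair and the allyl shift over the boat. At the saddle point of the first, the six atoms lie roughly as in the chair form of cyclohexane; at that of the second, roughly as in the boat form.

Three things are open. How far have C4-C8 and C1-B9 come at each transition state? How high is each barrier? And what sets the two transition states apart?

By bond order is meant the Wiberg bond order in the IAO basis, at B3LYP-D3(BJ)/def2-SVP. Take the chair path. C4-C8 stands at 42% of its change in bond order at the transition state of the allyl shift over the chair path, and C1-B9 stands at 24% of its change in bond order. Between these two bonds, C4-C8 is further along than C1-B9 at the transition state of the allyl shift over the chair path. On average the two forming and breaking bonds stand at 33% of their change in bond order at the transition state of the allyl shift over the chair path, and the transition state of the allyl shift over the chair path is early. The same saddle point has a synchronicity of 0.72 at the transition state of the allyl shift over the chair path.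

Now the boat path, with the same two bonds. C4-C8 stands at 47% of its change in bond order at the transition state of the allyl shift over the boat path, and C1-B9 stands at 35% of its change in bond order. On average the two forming and breaking bonds stand at 41% of their change in bond order, and the transition state of the allyl shift over the boat path is central. The same saddle point has a synchronicity of 0.86 at the transition state of the allyl shift over the boat path.

The energy of the whole step and the heights of the two saddle points come next. Unless the sentence names something else, read every energy as electronic energy at ωB97M-V/def2-TZVP on geometries from B3LYP-D3(BJ)/def2-SVP in the gas phase and every barrier as measured from the reactant at its lowest located minimum. For the overall step, the reaction energy in electronic energy between the reactant and the product, each at its lowest located minimum at ωB97M-V/def2-TZVP//B3LYP-D3(BJ)/def2-SVP in the gas phase on the allyl shift over the chair path, -23.8 kcal/mol, and that on the allyl shift over the boat path, -23.8 kcal/mol, are about the same. Now the barriers. In the calculation, from the allyl shift over the chair path to the allyl shift over the boat path the barrier in electronic energy above the reactant at its lowest located minimum at ωB97M-V/def2-TZVP//B3LYP-D3(BJ)/def2-SVP in the gas phase goes up by 9.1 kcal/mol, from 8.9 kcal/mol to 18.0 kcal/mol. The allyl shift over the chair path is favoured over the allyl shift over the boat path, of the paths computed. For the energies of the geometry calculations themselves, the barrier in electronic energy above the reactant at its lowest located minimum at B3LYP-D3(BJ)/def2-SVP in the gas phase on the allyl shift over the boat path, 13.6 kcal/mol, is higher than that on the allyl shift over the chair path, 4.7 kcal/mol.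

What separates the two transition states in terms of bond change? Across the pair of bonds, the mean share of their change in bond order that the two forming and breaking bonds have made at the transition state of the allyl shift over the boat path, 41%, is larger than that at the transition state of the allyl shift over the chair path, 33%. For the new bond, the share of its change in bond order that C4-C8 has made at the transition state of the allyl shift over the chair path, 42%, and that at the transition state of the allyl shift over the boat path, 47%, are about the same. For the breaking bond, the share of its change in bond order that C1-B9 has made at the transition state of the allyl shift over the chair path, 24%, is smaller than that at the transition state of the allyl shift over the boat path, 35%. In synchronicity, the synchronicity at the transition state of the allyl shift over the boat path, 0.86, is larger than that at the transition state of the allyl shift over the chair path, 0.72.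

Does the share of C1-B9 go along with the barrier in this pair?

In this pair the lower barrier in electronic energy above the reactant at its lowest located minimum at ωB97M-V/def2-TZVP//B3LYP-D3(BJ)/def2-SVP in the gas phase goes with the smaller share of its change in bond order that C1-B9 has made at the transition state.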